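What could the forecaster see, and what was hidden? It saw the two drawn molecules, the bonds that change, and the question; it saw no energy, no length, no bond order. The reaction is `C[N-:5][N+:4]#[C:2]C(F)(F)F.CO[C:6](C)=[CH2:1]>>CO[C@@:6]1(C)[C:2](C(F)(F)F)=[N:4][N:5](C)[CH2:1]1`, and partner A is `C[N-:5][N+:4]#[C:2]C(F)(F)F`, which bears C2, N4 and N5, and partner B is `[CH2:1]=[C:6](C)OC`, which bears C1 and C6. Read off the drawing, C2 carries the trifluoromethyl group, N5 carries a methyl group and the formal negative charge, and N4 between them carries the formal positive charge. C6 carries a methoxy group and a methyl group, and C1 is a methylene end. C2-C6 forms and N5-C1 forms, so a ring of five atoms closes in the product.

From these structures the forecaster reasoned that the trifluoromethyl group should make C2 the electrophilic end of partner A, while the methyl group should keep N5 nucleophilic. It reasoned that the methoxy group would push density toward C1 and leave C6 with positive character. The forecaster judged the pairing of C2 with C6 to be the electronically less natural one, so it expected some added cost to the climb. It thought the climb would still stay within easy reach, since it pictured both partners as reactive toward each other. For the geometry, the forecaster expected the contact at C2 to be the tighter of the two, and it expected the contact at N5 to remain the more open. The forecaster argued that an energy-releasing ring closure should have a transition state close to the reactants, with both contacts beyond their final lengths.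

What has to be known to test this? The geometry of the saddle point comes before anything else. For the carbon-carbon contact the optimised structure has a C2-C6 distance of 2.33 Å at the transition state, against a C2-C6 distance of 1.53 Å at the product end of the path. On this distance, the blind forecast of 2.25 Å for C2-C6 at the transition state was 0.08 Å too short, which counts as a hit. The nitrogen end needs the same pair of numbers: the saddle point shows an N5-C1 distance of 2.36 Å, and the ring ends with an N5-C1 distance of 1.46 Å at the product end of the path. The blind forecast of 2.45 Å for N5-C1 at the transition state was 0.09 Å too long, which counts as a hit.

A length alone does not say how much bonding there is, and for that a convention is needed: by bond order is meant the Wiberg bond order in the IAO basis, by charge the IAO charge, at B3LYP-D3(BJ)/def2-SVP. On that scale C2-C6 has covered 26% of the way to its product bond order at the transition state, and N5-C1 has covered 25% of the way to its product bond order. Where on the path does that put the saddle point? The blind forecast that the transition state would be early holds: the transition state is early.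

How high is the climb? A convention comes before the number: unless something else is named, an energy here is an electronic energy at ωB97M-V/def2-TZVP on geometries from B3LYP-D3(BJ)/def2-SVP in the gas phase, and a barrier is counted from the separated molecules. Is the value tied to one functional? In the calculation, keeping the structures of the saddle point and of the minima on both sides as B3LYP-D3(BJ)/def2-SVP gave them, the barrier in electronic energy above the separated molecules in the gas phase is 7.1 kcal/mol at B3LYP-D3(BJ)/def2-SVP, 11.4 kcal/mol at M06-2X/6-311+G(d,p), 10.4 kcal/mol at ωB97X-D/def2-SVP, 14.3 kcal/mol at ωB97X-D/def2-TZVP and 12.7 kcal/mol at ωB97M-V/def2-TZVP. As to the height, the blind forecast of 13.0 kcal/mol for the barrier in electronic energy above the separated molecules at ωB97M-V/def2-TZVP//B3LYP-D3(BJ)/def2-SVP in the gas phase was 0.3 kcal/mol too high, which counts as a hit.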